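The fused ring skeleton of the ketone, its fluorine and its phenyl group stand unchanged on both sides of this step. Your question was short: how high is the barrier for this ketone on iridium? Here is the step, a fluorinated phenyl chromanone meeting an iridium hydride: `Fc1cccc2c1OC[C@@H](c1ccccc1)[C:7]2=[O:1].[IrH+:3]<-1<-2<-3<-45(<-[cH]6[cH]1[cH-]2[cH]3[cH]46)<-[NH2:6]CC[N:4]5S(=O)(=O)c1ccc(cc1)C>>Fc1cccc2c1OC[C@@H](c1ccccc1)[C@@H:7]2[OH:1].[Ir+:3]<-1<-2<-3<-45(<-[cH]6[cH]4[cH]1[cH]3[cH-]26)[N:4](CC[NH:6]5)S(=O)(c1ccc(C)cc1)=O`. What happens here is the reduction of a carbonyl group by an iridium hydride and the amine bound beside it. At the start Ir3 carries cyclopentadienyl and a tosylated ethylenediamine, and the metal also carries H3, while N6 carries H6. A neural network potential named OrbMol v2 gave both geometries and energies. By the drawing, C7-H3 and O1-H6 form, and Ir3-H3 and N6-H6 break. The whole is neutral, as the charges drawn on the metal and on its ring cancel. The two drawn molecules lie together as one complex at the start and at the end.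

The forecaster had the drawing, the kind of step, the method and a note on the starting form, and no number. It reasoned that the ring ligand and the amine enriched the metal while the tosyl group on N4 withdrew some density, which left H3 only moderately hydridic. It judged H6 fairly acidic and expected a hydrogen bond to O1 in the starting form, which pre-organised the partners and lowered the barrier. The forecaster reasoned that the ring oxygen and fluorine activated the ketone, that aryl conjugation was lost as C7 pyramidalised, and that the neighbouring phenyl-bearing carbon added some crowding. It judged the metal-hydrogen bond strong, expected a moderate barrier, and expected hydride transfer to lead, with proton transfer following in the same concerted step. It reasoned that the new bonds to hydrogen, nitrogen donation to the metal and a hydrogen bond from the alcohol only partly repaid the lost metal-hydrogen and carbonyl pi bonds, and it expected a mildly uphill step. From that it inferred a somewhat late saddle point, with the forming bond to H3 well short of a loose contact and Ir3-H3 stretched only modestly.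

OrbMol v2 imitates ωB97M-V/def2-TZVPD; a small network trained at this level on similar steps corrected its electronic energies. Electronic energies contain no zero-point energy, while a hydrogen moves in this step. Energies are gas-phase electronic energy, counted from the first minimum. The answer to your question is a 23.1 kcal/mol barrier. The barrier starts from one conformer and arrangement of the partners, and a lower one may exist. The forecast of 11.0 kcal/mol for the barrier was 12.1 kcal/mol too low. Counted from the start, the final form is 10.6 kcal/mol higher. On end minus start the forecaster said 5.0 kcal/mol, which is 5.6 kcal/mol too low.

Now trace the atoms. The aromatic ring on C7 faces the ring ligand of Ir3, and the opposite arrangement was not computed. At the transition state the hydride lies nearer to carbon than to the metal but still bridges both, and the proton is on the move. Start with H3. Ir3-H3 is 1.59 Å in the first minimum and 1.95 Å at the saddle point. For Ir3-H3 in the transition state the forecast stood at 1.72 Å, 0.23 Å too short. At the transition state C7-H3 is 1.22 Å, in the second minimum 1.10 Å. The angle Ir3-H3-C7 is 145° at the saddle. The guess for C7-H3 at the saddle, 1.50 Å, ended up 0.28 Å too long. Now take H6. N6-H6 moves from 1.02 Å in the first minimum to 1.20 Å at the saddle point. O1-H6 is 0.97 Å in the second minimum. No length is given for O1-H6 at the transition state, where the method is less certain. Last, turn to the heavy atoms. In the first minimum O1-C7 is 1.21 Å, at the saddle point 1.32 Å, in the second minimum 1.41 Å. Ir3-N6 is 2.13 Å in the first minimum, 2.08 Å at the saddle and 1.92 Å in the second minimum. Ir3-N4 goes from 2.10 Å in the first minimum to 2.07 Å in the transition state and to 2.05 Å in the second minimum.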